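`[Pd+:5]<-1([CH2:3][CH2:6]c2c(O)c(cc(F)c2)C(c2cnn(-c3cc(c(cc3)F)F)c2)=O)<-[n:4]2c(cc(C(C)(C)C)cc2)-c2cc(C(C)(C)C)cc[n:1]21`

The organic partner is an arylethyl chain held on palladium Pd5 through its terminal carbon C3, as the step shows: `[Pd+:5]<-1([CH2:3][CH2:6]c2c(O)c(cc(F)c2)C(c2cnn(-c3cc(c(cc3)F)F)c2)=O)<-[n:4]2c(cc(C(C)(C)C)cc2)-c2cc(C(C)(C)C)cc[n:1]21>>[PdH+:5]<-1<-2(<-[n:4]3c(cc(cc3)C(C)(C)C)-c3cc(C(C)(C)C)cc[n:1]31)<-[CH2:3]=[CH:6]2c1cc(cc(c1O)C(=O)c1cn(-c2cc(F)c(F)cc2)nc1)F`. The neighbouring carbon C6 carries H6 and a benzene ring; that ring bears a hydroxy group next to the point of attachment, a ketone beside the hydroxy group, and a fluorine across the ring from the hydroxy group. The ketone leads on to a pyrazole, whose ring nitrogen carries a phenyl ring with fluorines on neighbouring carbons. The drawing shows a beta-hydride elimination at cationic palladium. In the starting complex Pd5 holds di-tert-butylbipyridine. Its ring nitrogens N1 and N4 both sit on the metal, and each pyridine ring carries a tert-butyl group. Both energies and geometries were obtained with OrbMol v2 (a neural network potential). By the drawing, Pd5-H6 forms, and C6-H6 breaks; C6 joins Pd5 as part of the bound alkene.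

Does H6 already touch the metal before the step begins? The drawing omits it, but at the start H6 and C6 are already held by Pd5, an agostic contact. Which atoms face each other across the metal? On Pd5, C3 lies opposite N4 at the start and the former H6 opposite N1 at the end; forms with the ligands rearranged were left out. What charge does the complex carry, and does a partner ion accompany it? The complex is a singly charged cation, computed without a counterion.

How far has the hydrogen travelled at the saddle point? At the start C6-H6 is 1.22 Å, at the transition state 1.72 Å; at the saddle point Pd5-H6 is 1.54 Å, at the end 1.51 Å. Does C6 stay on the metal, and does C3 loosen its hold? Pd5-C6 goes from 2.28 Å at the start to 2.25 Å at the saddle point; at the saddle point Pd5-C3 reads 2.08 Å; it is 1.99 Å at the start and 2.20 Å at the end. Does the chain take on the bond length of an alkene? C3-C6 goes from 1.48 Å at the start to 1.40 Å in the transition structure and to 1.37 Å at the end. How do the nitrogens of the bipyridine answer? Pd5-N1 is 2.07 Å at the start, 2.14 Å at the transition state and 2.19 Å at the end; Pd5-N4 is 2.13 Å at the start, 2.09 Å at the saddle point and 2.07 Å at the end. Where does H6 settle relative to N4? The angle N4-Pd5-H6 runs from 98° at the saddle to 93° at the end.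

What does the passage cost? OrbMol v2 was fitted to ωB97M-V/def2-TZVPD; a small network taught at this level on like steps corrected its electronic energies. Electronic energies include no zero-point energy, while a hydrogen moves in this step. The zero is the starting minimum, with gas-phase electronic energy, where nothing else is named. The step crosses a 3.7 kcal/mol barrier in electronic energy. The path started from a single initial conformer. The free-energy profile gives 3.4 kcal/mol as the free energy of activation at 298 K and one atmosphere (low modes treated after Grimme). The thermal terms stem from the uncorrected potential. Is the step downhill? The end lies 1.0 kcal/mol below the start in electronic energy. The free energy of the step at 298 K comes to 0.9 kcal/mol. The remaining steps of the cycle were not computed.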